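Look at what sits on the reacting atoms before you think about any energy. In `C=C[C:4]#[N+:9][O-:3]` the carbon C4 carries a vinyl group on one side and the nitrogen N9 on the other, and N9 carries the oxygen O3. In `O=C1C=CC(=O)N1C[CH:6]=[CH2:5]` the end carbon C5 of the allyl group is a methylene end, and its neighbour C6 is joined to the methylene group that hangs on the ring nitrogen. The double bond inside that ring stays as drawn. Which bonds must appear? C4-C5 forms and O3-C6 forms, so a ring closes, and you get `C=C[C:4]1=[N:9][O:3][C@@H:6](CN2C(=O)C=CC2=O)[CH2:5]1`.

What would you say about the energies from the drawing alone? The forecaster reasoned that the vinyl group on the dipole carbon should steady the dipole a little and make it slightly slower to react. The forecaster judged the allyl double bond to be an ordinary, unactivated end alkene. It reasoned that additions of this kind should go easily, with the cost expected to lie in bending the linear dipole. For the reaction energy the forecaster argued that trading pi bonds for two sigma bonds and a ring should release a great deal of energy, though it expected the weak nitrogen-oxygen bond and some lost conjugation to take a little back.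

Now we need a convention: energies are given in electronic energy at ωB97M-V/def2-TZVP//B3LYP-D3(BJ)/def2-SVP in the gas phase, unless something else is named, and a barrier is counted from the separated molecules. For this saddle point the calculation finds a barrier of 10.5 kcal/mol in electronic energy above the separated molecules at ωB97M-V/def2-TZVP//B3LYP-D3(BJ)/def2-SVP in the gas phase. On the height of the climb, the blind forecast of 13.0 kcal/mol for the barrier in electronic energy above the separated molecules at ωB97M-V/def2-TZVP//B3LYP-D3(BJ)/def2-SVP in the gas phase came out 2.5 kcal/mol too high. The product side comes out with a -54.2 kcal/mol reaction energy in electronic energy between the separate, relaxed molecules of the two sides at ωB97M-V/def2-TZVP//B3LYP-D3(BJ)/def2-SVP in the gas phase. The blind forecast of -42.0 kcal/mol for the reaction energy in electronic energy between the separate, relaxed molecules of the two sides at ωB97M-V/def2-TZVP//B3LYP-D3(BJ)/def2-SVP in the gas phase came out 12.2 kcal/mol too high.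

From where else can you count? The two partners form a complex, and from there the same saddle point shows a barrier of 17.5 kcal/mol in electronic energy above the complex of the two partners at ωB97M-V/def2-TZVP//B3LYP-D3(BJ)/def2-SVP in the gas phase. At the level of the geometry itself, counted from the complex of the two partners the barrier in electronic energy at B3LYP-D3(BJ)/def2-SVP in the gas phase is 9.1 kcal/mol higher than counted from the separated molecules. The depth of the complex is no sharp number here: in a double-zeta basis close partners borrow each other's basis functions, and that lowers both the complex and the transition state by a few kcal/mol against the separated molecules.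

What do other levels make of the same geometries? Side by side, the barrier in electronic energy above the separated molecules in the gas phase, always with the saddle point and the minima on both sides as optimised at B3LYP-D3(BJ)/def2-SVP, comes to 5.1 kcal/mol at B3LYP-D3(BJ)/def2-SVP, 10.9 kcal/mol at M06-2X/6-311+G(d,p), 8.6 kcal/mol at PBE0-D3(BJ)/def2-TZVP, 9.6 kcal/mol at ωB97X-D/def2-SVP and 10.5 kcal/mol at ωB97M-V/def2-TZVP. As shifts: set against B3LYP-D3(BJ)/def2-SVP, PBE0-D3(BJ)/def2-TZVP//B3LYP-D3(BJ)/def2-SVP raises the barrier, counted from the separated molecules, by 3.5 kcal/mol, both in electronic energy in the gas phase. Next, set against B3LYP-D3(BJ)/def2-SVP, ωB97X-D/def2-SVP//B3LYP-D3(BJ)/def2-SVP raises the barrier, counted from the separated molecules, by 4.5 kcal/mol, both in electronic energy in the gas phase. Then, set against B3LYP-D3(BJ)/def2-SVP, M06-2X/6-311+G(d,p)//B3LYP-D3(BJ)/def2-SVP raises the barrier, counted from the separated molecules, by 5.7 kcal/mol, both in electronic energy in the gas phase.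

And a medium around the molecules? With toluene, going from the gas phase to a conductor-like polarizable continuum model of toluene at B3LYP-D3(BJ)/def2-SVP, in electronic energy, raises the barrier, counted from the separated molecules, by 1.3 kcal/mol. In the second toluene model, going from the gas phase to the SMD (solvation model based on density) continuum model of toluene at B3LYP-D3(BJ)/def2-SVP, in electronic energy, raises the barrier, counted from the separated molecules, by 1.9 kcal/mol. For acetonitrile, going from the gas phase to a conductor-like polarizable continuum model of acetonitrile at B3LYP-D3(BJ)/def2-SVP, in electronic energy, raises the barrier, counted from the separated molecules, by 2.4 kcal/mol. Finally, going from the gas phase to the SMD (solvation model based on density) continuum model of acetonitrile at B3LYP-D3(BJ)/def2-SVP, in electronic energy, raises the barrier, counted from the separated molecules, by 2.3 kcal/mol.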